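In `COCc1ccc[n:6]c1`, the reacting nitrogen N6 is a ring atom of a pyridine, and it bears no group of its own. One ring carbon lies between N6 and the carbon that carries the methoxymethyl group. The other reactant, `C1C[CH:7]([Cl:4])C1`, is a four-membered carbon ring. Its C7 bears Cl4 and one hydrogen, and two ring carbons flank it. The step as drawn is `COCc1ccc[n:6]c1.C1C[CH:7]([Cl:4])C1>>COCc1ccc[n+:6]([CH:7]2CCC2)c1.[Cl-:4]`. As drawn, from left to right, this step is a Menshutkin-type alkylation of an azine at nitrogen by an alkyl halide. N6-C7 forms and C7-Cl4 breaks. The drawn products are a cation with its formal positive charge on N6 and a free chloride ion.

The forecaster pictured N6 attacking C7 from the side opposite Cl4. The forecaster reasoned that several features would push the barrier up. It thought that a secondary carbon such as C7 should slow this attack. It reasoned that the four-membered ring should resist the arrangement required at the transition state. The forecaster assumed that a neutral nucleophile displacing a halide would have to develop charge along the way. It inferred that C7-Cl4 would stretch appreciably before N6-C7 was well formed. The forecaster concluded that the transition state would be late and lie past the midpoint toward the ion pair. The forecaster expected bond breaking and bond making to overlap across a single saddle, so that the path would run in one stage.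

For the calculation, unless something else is named, an energy here is an electronic energy at B3LYP-D3(BJ)/ma-def2-SVP (with p functions on hydrogen) in a conductor-like polarizable continuum model of acetonitrile, and a barrier is counted from the complex of the two partners; the geometries were optimised in that medium too. For the bonds, bond orders are Wiberg bond orders in the IAO basis. Along the path the eye stays on N6, C7 and Cl4: at 25% of the stretch of the path in which the bonds change the electronic energy at B3LYP-D3(BJ)/ma-def2-SVP (with p functions on hydrogen) in a conductor-like polarizable continuum model of acetonitrile is 19.8 kcal/mol above the complex of the two partners, with N6-C7 at 2.52 Å (bond order 0.10), C7-Cl4 at 2.27 Å (0.61).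

Where does the transition state lie? The transition state lies at 41% of the stretch of the path in which the bonds change. The blind forecast that the transition state would be late does not hold: judged by how far the bond changes have come at the transition state, 42% on average (under 40% early, over 60% late), the transition state is central; the per cent of the stretch says where it lies on the way, which is another measure.

How high is that saddle point? The calculation gives a barrier of 29.6 kcal/mol in electronic energy above the complex of the two partners at ωB97M-V/def2-TZVP//B3LYP-D3(BJ)/ma-def2-SVP (with p functions on hydrogen) in a conductor-like polarizable continuum model of acetonitrile. The path's own energies give a barrier of 22.4 kcal/mol in electronic energy above the complex of the two partners at B3LYP-D3(BJ)/ma-def2-SVP (with p functions on hydrogen) in a conductor-like polarizable continuum model of acetonitrile. The blind forecast of 30.0 kcal/mol for the barrier in electronic energy above the complex of the two partners at B3LYP-D3(BJ)/ma-def2-SVP (with p functions on hydrogen) in a conductor-like polarizable continuum model of acetonitrile came out 7.6 kcal/mol too high.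

Do the two bonds change together or one after the other? C7-Cl4 reaches half of its change at 36% of the stretch of the path in which the bonds change; N6-C7 reaches half of its change at 61% of that stretch. On the sequence, the blind forecast that C7-Cl4 would change before N6-C7 along the path holds: along the path C7-Cl4 changes before N6-C7. The forecast that the path would run in one stage holds: along the path the bonds change in one stage.

Beyond the saddle point the eye returns to N6-C7 and C7-Cl4: at 96% of the stretch of the path in which the bonds change the electronic energy at B3LYP-D3(BJ)/ma-def2-SVP (with p functions on hydrogen) in a conductor-like polarizable continuum model of acetonitrile is 3.2 kcal/mol below the complex of the two partners, with N6-C7 at 1.70 Å (bond order 0.81), C7-Cl4 at 3.08 Å (0.02). At 96% of that stretch the path is not yet at its end: the energy there lies 17.7 kcal/mol above the minimum at the product end of the path. This step has a reaction energy in electronic energy between the minima at the two ends of the path at B3LYP-D3(BJ)/ma-def2-SVP (with p functions on hydrogen) in a conductor-like polarizable continuum model of acetonitrile that comes to -20.9 kcal/mol. On the same geometries the more reliable ωB97M-V/def2-TZVP gives this step a reaction energy of -13.3 kcal/mol.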